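`CC[CH:6]=[C:8]=O.COC=[C:1]=[O:7]`

How high is the barrier when these two ketenes combine, and does that number depend on the level of theory?

Let's start with the bonds. C6 of `CC[CH:6]=[C:8]=O` has to bond to C1 of `COC=[C:1]=[O:7]`, and C8 has to bond to O7. So C6-C1 and C8-O7 are the two new bonds. C6-C8 drops to a single bond, and C1-O7 drops to a single bond. In the product, `CC[C@H:6]1[C:8](=O)[O:7]/[C:1]1=C/OC`, the atoms C6, C8, O7 and C1 make up a four-membered ring. The ethyl group stays on C6, C8 keeps its carbonyl oxygen, and C1 carries a double bond out of the ring to the carbon with the methoxy group.

The step drawn here, read from left to right, is a [2+2] cycloaddition of two ketenes to a 4-alkylidene beta-lactone (the diketene type).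

The saddle point of this step and the minima on both sides were optimised at B3LYP-D3(BJ)/def2-SVP. Every other level here is a single-point energy on those geometries. What does the barrier come to at the geometry's own level? What do the other levels give? And how far does each of them lie from that starting number?

One convention is needed for the numbers: energies are given in electronic energy at B3LYP-D3(BJ)/def2-SVP in the gas phase, unless something else is named, and a barrier is counted from the separated molecules. For this step, the calculation gives a 10.2 kcal/mol barrier in electronic energy above the separated molecules at B3LYP-D3(BJ)/def2-SVP in the gas phase. The basis set is the next thing to vary, and the result is a 12.8 kcal/mol barrier in electronic energy above the separated molecules at B3LYP-D3(BJ)/def2-TZVP//B3LYP-D3(BJ)/def2-SVP in the gas phase. Keep that basis set and take another functional, and the computed value is a 12.9 kcal/mol barrier in electronic energy above the separated molecules at M06-2X/def2-TZVP//B3LYP-D3(BJ)/def2-SVP in the gas phase. One further functional on that basis set brings a 13.7 kcal/mol barrier in electronic energy above the separated molecules at ωB97X-D/def2-TZVP//B3LYP-D3(BJ)/def2-SVP in the gas phase.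

What about the energy of the whole step, from the two ketenes to the product? Taking the levels in the same order, the geometry's own level has a reaction energy of -40.6 kcal/mol in electronic energy between the separate, relaxed molecules of the two sides at B3LYP-D3(BJ)/def2-SVP in the gas phase. With the basis set varied, the step shows a reaction energy of -33.2 kcal/mol in electronic energy between the separate, relaxed molecules of the two sides at B3LYP-D3(BJ)/def2-TZVP//B3LYP-D3(BJ)/def2-SVP in the gas phase. The next functional brings a reaction energy of -38.1 kcal/mol in electronic energy between the separate, relaxed molecules of the two sides at M06-2X/def2-TZVP//B3LYP-D3(BJ)/def2-SVP in the gas phase. The remaining level gives a reaction energy of -38.9 kcal/mol in electronic energy between the separate, relaxed molecules of the two sides at ωB97X-D/def2-TZVP//B3LYP-D3(BJ)/def2-SVP in the gas phase.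

Now back to the barrier, and to the distance of each level from the starting number. For the basis set, set against B3LYP-D3(BJ)/def2-SVP, B3LYP-D3(BJ)/def2-TZVP//B3LYP-D3(BJ)/def2-SVP raises the barrier, counted from the separated molecules, by 2.6 kcal/mol, both in electronic energy in the gas phase. For the next functional, set against B3LYP-D3(BJ)/def2-SVP, M06-2X/def2-TZVP//B3LYP-D3(BJ)/def2-SVP raises the barrier, counted from the separated molecules, by 2.7 kcal/mol, both in electronic energy in the gas phase. For the remaining level, set against B3LYP-D3(BJ)/def2-SVP, ωB97X-D/def2-TZVP//B3LYP-D3(BJ)/def2-SVP raises the barrier, counted from the separated molecules, by 3.5 kcal/mol, both in electronic energy in the gas phase.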